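What exactly happens, bond by bond, when `N#Cc1cccc([C:4](=[O:1])[O:6][OH:2])c1` meets `[CH2:9]=[CH:3]OC`?

Let us begin with what the drawing tells you. In the alkene, C3 carries a methoxy group and a hydrogen, and its double bond runs to C9, a methylene end. In the peracid, C4 sits on a benzene ring that has a cyano group in the meta position. C4 also carries the carbonyl oxygen O1 and the oxygen O6. O6 is bonded to O2, and O2 carries H2. The reaction as drawn is `CO[CH:3]=[CH2:9].N#Cc1cccc([C:4](=[O:1])[O:6][OH:2])c1>>CO[C@H:3]1[CH2:9][O:2]1.N#Cc1cccc([C:4]([OH:1])=[O:6])c1`. As drawn, from left to right, this step is an epoxidation of an alkene by a peracid (the Prilezhaev reaction). Reading the two sides against each other, you see that C9-O2, C3-O2 and H2-O1 form, while O2-H2 and O2-O6 break. On the alkene side, C3-C9 drops to a single bond; on the acid side, C4-O1 drops to a single bond and O6-C4 rises to a double bond.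

What might one look for, given only these structures? From the structures one would expect the methoxy group on C3 to make the alkene electron-rich. One would expect the cyano group to make the peracid electron-poor and its O2 more electrophilic. The forecaster pictured electron density flowing from the alkene pi bond into the oxygen-oxygen antibond. The forecaster reasoned that this pairing should give a low barrier. It reasoned that a strongly exothermic step should have an early transition state. It expected positive charge to build up on C3 beside the ether oxygen. It expected C9-O2 to form well before H2 reached O1. It expected two stages through one transition state: oxygen transfer, then a proton shift.

Now let us turn to the calculation. For the energies below, the level is B3LYP-D3(BJ)/def2-SVP in the gas phase, the energies are given in electronic energy and a barrier is counted from the complex of the two partners, unless something else is named. For the bonds, by bond order is meant the Wiberg bond order in the IAO basis.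

Start with the bonds to O2 and with H2-O1: the point at 25% of the stretch of the path in which the bonds change has an electronic energy at B3LYP-D3(BJ)/def2-SVP in the gas phase of 15.5 kcal/mol above the complex of the two partners, with 2.03 Å for C9-O2 (bond order 0.33), 2.43 Å for C3-O2 (0.12), 1.70 Å for H2-O1 (0.12), 1.00 Å for O2-H2 (0.74), 1.80 Å for O2-O6 (0.55).

Where does the transition state lie? The transition state lies at 26% of the stretch of the path in which the bonds change. As to the position of that saddle point, the blind forecast that the transition state would be early holds: early or late is judged here by the bond orders: on average the several forming and breaking bonds have come 23% of their way at the transition state (early under 40%, late over 60%), which makes it early; the place on the way, in per cent of the stretch, is a second measure.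

How high is the climb? The calculation finds a barrier that comes to 24.7 kcal/mol above the complex of the two partners, in electronic energy at ωB97M-V/def2-TZVP//B3LYP-D3(BJ)/def2-SVP in the gas phase. Beside that figure stands a barrier that comes to 15.5 kcal/mol above the complex of the two partners, in electronic energy at B3LYP-D3(BJ)/def2-SVP in the gas phase. The blind forecast of 12.0 kcal/mol for the barrier in electronic energy above the complex of the two partners at B3LYP-D3(BJ)/def2-SVP in the gas phase lies 3.5 kcal/mol under the calculated value.

Do the bonds change together or one after the other? Along the path O2-O6 changes before C3-O2, and along the path H2-O1 and O2-H2 change together. On the pair C9-O2 and H2-O1, the blind forecast that C9-O2 would change before H2-O1 along the path holds: along the path C9-O2 changes before H2-O1. In figures, C9-O2 has made half of its change by 33% of the stretch of the path in which the bonds change, and H2-O1 has made half of its change by 78% of that stretch. Regarding the shape of the path, the blind forecast that the path would run in two stages does not hold: the path has a single stage.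

Next, for H2-O1 and O2-H2, the point at 74% of the stretch of the path in which the bonds change has an electronic energy at B3LYP-D3(BJ)/def2-SVP in the gas phase of 6.6 kcal/mol below the complex of the two partners, with 1.42 Å for C9-O2 (bond order 0.93), 2.02 Å for C3-O2 (0.39), 1.46 Å for H2-O1 (0.30), 1.12 Å for O2-H2 (0.55), 2.32 Å for O2-O6 (0.04).

At 74% of that stretch the path is not yet at its end: the energy there lies 48.4 kcal/mol above the minimum at the product end of the path. The step as a whole has a reaction energy that comes to -55.0 kcal/mol between the minima at the two ends of the path, in electronic energy at B3LYP-D3(BJ)/def2-SVP in the gas phase.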